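What is actually drawn? The step as written is `FC(F)(F)c1cccc(C[C:2]#[CH:4])c1.C[B:6](Cl)[Cl:7]>>C[B:6](Cl)/[CH:4]=[C:2](/Cc1cccc(C(F)(F)F)c1)[Cl:7]`. The alkyne end C4 carries one hydrogen. Its neighbour C2 carries a methylene group, and that methylene links to a benzene ring with a trifluoromethyl group in the meta position. Boron, B6, carries a methyl group and two chlorines, one of them Cl7. Comparing the two sides, C4-B6 is a new bond, C2-Cl7 is a new bond and B6-Cl7 breaks. C4-C2 is drawn triple on the left and double on the right. The drawing holds no energy.

The step drawn here, read from left to right, is a haloboration of an alkyne, boron and the halogen adding to one side over four centres.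

What has to be known next? Where the geometries come from. The saddle point and the minima on both sides were optimised at B3LYP-D3(BJ)/def2-SVP, in the gas phase, and every other level here is a single point on those geometries. How high does the saddle point stand above the separated molecules, and how far does that number differ from level to level?

One convention comes before any number: energies are given in electronic energy at B3LYP-D3(BJ)/def2-SVP in the gas phase and a barrier is counted from the separated molecules, unless something else is named.

Take the shifts one level at a time. Going from B3LYP-D3(BJ)/def2-SVP to B3LYP/6-31G(d)//B3LYP-D3(BJ)/def2-SVP, in electronic energy in the gas phase, raises the barrier, counted from the separated molecules, by 6.3 kcal/mol. Now a second functional, on two basis sets in turn. On the first, going from B3LYP-D3(BJ)/def2-SVP to M06-2X/6-31G(d)//B3LYP-D3(BJ)/def2-SVP, in electronic energy in the gas phase, raises the barrier, counted from the separated molecules, by 3.3 kcal/mol. On the second, going from B3LYP-D3(BJ)/def2-SVP to M06-2X/def2-TZVP//B3LYP-D3(BJ)/def2-SVP, in electronic energy in the gas phase, raises the barrier, counted from the separated molecules, by 7.0 kcal/mol. A third functional keeps the basis set of the geometry's own level, and here going from B3LYP-D3(BJ)/def2-SVP to PBE0-D3(BJ)/def2-SVP//B3LYP-D3(BJ)/def2-SVP, in electronic energy in the gas phase, lowers the barrier, counted from the separated molecules, by 2.7 kcal/mol. For the last level of the round, going from B3LYP-D3(BJ)/def2-SVP to ωB97X-D/def2-TZVP//B3LYP-D3(BJ)/def2-SVP, in electronic energy in the gas phase, raises the barrier, counted from the separated molecules, by 5.8 kcal/mol.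

A shift still leaves open where each barrier stands. Read level by level, with the saddle point and the minima on both sides kept as optimised at B3LYP-D3(BJ)/def2-SVP, the barrier in electronic energy above the separated molecules in the gas phase comes to 10.3 kcal/mol at B3LYP-D3(BJ)/def2-SVP, 16.6 kcal/mol at B3LYP/6-31G(d), 13.6 kcal/mol at M06-2X/6-31G(d), 17.3 kcal/mol at M06-2X/def2-TZVP, 7.6 kcal/mol at PBE0-D3(BJ)/def2-SVP and 16.1 kcal/mol at ωB97X-D/def2-TZVP.

One question is left: how far apart do the two sides of the reaction lie in energy?

The calculation has a reaction energy that comes to -21.9 kcal/mol between the separate, relaxed molecules of the two sides, in electronic energy at B3LYP-D3(BJ)/def2-SVP in the gas phase. Beside it stands a reaction energy that comes to -16.6 kcal/mol between the separate, relaxed molecules of the two sides, in electronic energy at B3LYP/6-31G(d)//B3LYP-D3(BJ)/def2-SVP in the gas phase. Then come a reaction energy that comes to -20.3 kcal/mol between the separate, relaxed molecules of the two sides, in electronic energy at M06-2X/6-31G(d)//B3LYP-D3(BJ)/def2-SVP in the gas phase and a reaction energy that comes to -16.4 kcal/mol between the separate, relaxed molecules of the two sides, in electronic energy at M06-2X/def2-TZVP//B3LYP-D3(BJ)/def2-SVP in the gas phase. The remaining two are a reaction energy that comes to -24.7 kcal/mol between the separate, relaxed molecules of the two sides, in electronic energy at PBE0-D3(BJ)/def2-SVP//B3LYP-D3(BJ)/def2-SVP in the gas phase and a reaction energy that comes to -18.5 kcal/mol between the separate, relaxed molecules of the two sides, in electronic energy at ωB97X-D/def2-TZVP//B3LYP-D3(BJ)/def2-SVP in the gas phase.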